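Look first at the groups on the reacting atoms, in the bromo member as drawn: `Br[C:1]([CH:5]=[CH2:7])=[CH2:8].C/[CH:9]=[CH:6]/C=O>>C[C@H:9]1[CH2:7][CH:5]=[C:1](Br)[CH2:8][C@@H:6]1C=O`. The diene `[CH2:7]=[CH:5][C:1](=[CH2:8])Br` carries bromine on C1, an inner carbon bonded to C5 and to the methylene end C8. C5 is bonded to the other methylene end, C7. The dienophile `C/[CH:9]=[CH:6]/C=O` has a methyl group on C9 and a formyl group on C6, and it stays the same in all four members.

Which bonds have to form? Two of them: C7-C9 and C8-C6. Trace the ring in the drawn product and you walk through C1, C5, C7, C9, C6, C8 and back to C1, a ring of six atoms. Now look at what the old bonds do in the drawing. C5-C1 rises to a double bond. C7-C5 drops to a single bond, C1-C8 drops to a single bond, and C9-C6 drops to a single bond as well. In every member C6, with its formyl group, ends up bonded to C8, and C9, with its methyl group, ends up bonded to C7.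

What changes from member to member? Only the group on C1. Swap the bromine and you get `[CH2:7]=[CH:5][C:1](=[CH2:8])C(F)(F)F` with a trifluoromethyl group, `[CH2:7]=[CH:5][C:1](=[CH2:8])Cl` with chlorine and `[CH2:7]=[CH:5][C:1](=[CH2:8])OC` with a methoxy group. Notice where that group stands: one bond from C8 and from C5, two bonds from C7, and on a carbon that takes part in neither of the new bonds. How would you sort the four as drawn? By the atom that joins the group to C1. The bromo and chloro members attach through a halogen atom, the methoxy member through oxygen, and the trifluoromethyl member through a carbon bearing three fluorines.

What should that group do to the barrier? The forecaster reasoned that the formyl group would pull electrons and that the diene would have to supply them. Anything feeding the diene should lower the barrier, and anything draining it should raise it. The forecaster judged that the oxygen lone pair of the methoxy group would feed the diene best, and that this member should have the lowest barrier. The two halogens should stand in the middle, and the bromo member should lie just below the chloro member. The forecaster reasoned that bromine would drain the diene less than chlorine. The forecaster thought that the trifluoromethyl group would only drain the diene, and that it should give the highest barrier. The expected rising order would be methoxy, bromo, chloro, trifluoromethyl.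

Now to the calculation. Unless the sentence names something else, read every energy as electronic energy at ωB97M-V/def2-TZVP on geometries from B3LYP-D3(BJ)/def2-SVP in the gas phase and every barrier as measured from the separated molecules. On the four barriers, the blind forecast that the barriers would rise in the order the methoxy member, the bromo member, the chloro member and the trifluoromethyl member does not hold: in rising order of the barrier in electronic energy above the separated molecules at ωB97M-V/def2-TZVP//B3LYP-D3(BJ)/def2-SVP in the gas phase: the trifluoromethyl member, 17.8 kcal/mol; the bromo member, 19.6 kcal/mol, and the chloro member, 19.8 kcal/mol, about the same; the methoxy member, 21.7 kcal/mol. Across the series you are looking at a range of 3.9 kcal/mol between the lowest and the highest value of the barrier in electronic energy above the separated molecules at ωB97M-V/def2-TZVP//B3LYP-D3(BJ)/def2-SVP in the gas phase in the series.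

What about the energy of the whole reaction, from the separate molecules to the ring? The calculation arrives at a reaction energy for the bromo member of -43.1 kcal/mol in electronic energy between the separate, relaxed molecules of the two sides at ωB97M-V/def2-TZVP//B3LYP-D3(BJ)/def2-SVP in the gas phase. Alongside that stands a reaction energy for the trifluoromethyl member of -46.0 kcal/mol in electronic energy between the separate, relaxed molecules of the two sides at ωB97M-V/def2-TZVP//B3LYP-D3(BJ)/def2-SVP in the gas phase. Then comes a reaction energy for the chloro member of -43.7 kcal/mol in electronic energy between the separate, relaxed molecules of the two sides at ωB97M-V/def2-TZVP//B3LYP-D3(BJ)/def2-SVP in the gas phase. Beside them stands a reaction energy for the methoxy member of -42.4 kcal/mol in electronic energy between the separate, relaxed molecules of the two sides at ωB97M-V/def2-TZVP//B3LYP-D3(BJ)/def2-SVP in the gas phase.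

Does the reaction energy go along with the barrier here?

Among the four members, in every pair that differs in both, the lower barrier in electronic energy above the separated molecules at ωB97M-V/def2-TZVP//B3LYP-D3(BJ)/def2-SVP in the gas phase goes with the lower reaction energy between the separate, relaxed molecules of the two sides; in one further pair the barrier differs though the reaction energy does not.

Now turn to the distances at the saddle point. In the optimised structures you find C7-C9 at 2.09 Å and C8-C6 at 2.47 Å at the transition state of the bromo member and C7-C9 at 2.12 Å and C8-C6 at 2.46 Å at the transition state of the trifluoromethyl member. Alongside them you find C7-C9 at 2.08 Å and C8-C6 at 2.46 Å at the transition state of the chloro member and C7-C9 at 2.02 Å and C8-C6 at 2.47 Å at the transition state of the methoxy member.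

Does the C7-C9 distance at the transition state go along with the barrier?

Among the four members, in every pair that differs in both, the lower barrier in electronic energy above the separated molecules at ωB97M-V/def2-TZVP//B3LYP-D3(BJ)/def2-SVP in the gas phase goes with the longer C7-C9 distance at the transition state; in one further pair the barrier differs though that distance does not.

Bond orders come next. The bond orders are of Wiberg's kind, in the IAO basis and the charges are IAO charges, at B3LYP-D3(BJ)/def2-SVP. How far have the two forming bonds come at the saddle point? On average the two forming bonds stand at 36% of their change in bond order at the transition state of the bromo member, and on average the two forming bonds stand at 34% of their change in bond order at the transition state of the trifluoromethyl member. On average the two forming bonds stand at 36% of their change in bond order at the transition state of the chloro member, and on average the two forming bonds stand at 38% of their change in bond order at the transition state of the methoxy member. The transition state is early in all four members.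

How evenly do the two forming bonds move? Here you meet a synchronicity of 0.73 at the transition state of the bromo member and a synchronicity of 0.75 at the transition state of the trifluoromethyl member. Beside them stand a synchronicity of 0.73 at the transition state of the chloro member and a synchronicity of 0.68 at the transition state of the methoxy member. And which of the two bonds has moved further in each member? C7-C9 is further along than C8-C6 at the transition state of the bromo member, and at the transition state of the trifluoromethyl member, C8-C6 is less advanced than C7-C9. C7-C9 is further along than C8-C6 at the transition state of the chloro member, and at the transition state of the methoxy member, C8-C6 is less advanced than C7-C9.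

Take one more look, at the atom beside the varied group. C8 is the methylene end bonded to C1. The calculation puts there a charge of -0.27 e on C8 at the transition state of the bromo member and a charge of -0.25 e on C8 at the transition state of the trifluoromethyl member. The same carbon has a charge of -0.27 e on C8 at the transition state of the chloro member and a charge of -0.33 e on C8 at the transition state of the methoxy member.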